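What sits on the reacting atoms? The step as drawn is `C/[CH:6]=[CH:4]/[CH2:9][O:1]/[CH:5]=[CH:3]/c1ccc([N+](=O)[O-])cc1>>C[C@@H:6]([CH:4]=[CH2:9])[C@H:3](c1ccc([N+](=O)[O-])cc1)[CH:5]=[O:1]`. C3 carries the nitrophenyl ring and C6 carries a methyl group. O1 links C5 to C9, and C9 is bonded to C4.

The step drawn here, read from left to right, is a Claisen-type [3,3]-sigmatropic rearrangement of an allyl vinyl or allyl aryl ether, sulfide or amine.

Which bonds change? C3-C6 forms and O1-C9 breaks. C5-O1 rises to a double bond and C9-C4 rises to a double bond. C3-C5 drops to a single bond and C4-C6 drops to a single bond. At the transition state the reacting atoms form a ring of six atoms, in a boat.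

What might the structures promise for the barrier? The forecaster reasoned that the nitrophenyl ring on C3 would spread partial charge and spin and ease the bond changes modestly. It thought the methyl group on C6 would have little effect. The forecaster expected the boat to cost energy through eclipsing along the forming bond. It expected the aryl and methyl groups to come closer than in a chair. That should lift the barrier above what a chair path would give.

What might they promise for the reaction energy? The forecaster reasoned that the new carbonyl double bond should drive the step downhill. It thought part of that gain would be given back through lost conjugation at the nitrophenyl ring and the loss of the internal methyl-bearing alkene. It expected the step to be less downhill than the unsubstituted parent.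

How high is the saddle point? From here on, what follows is electronic energy at ωB97M-V/def2-TZVP on geometries from B3LYP-D3(BJ)/def2-SVP in the gas phase, with each barrier counted from the reactant at its lowest located minimum, wherever nothing else is named. The calculation finds a barrier of 34.2 kcal/mol in electronic energy above the reactant at its lowest located minimum at ωB97M-V/def2-TZVP//B3LYP-D3(BJ)/def2-SVP in the gas phase. The blind forecast of 32.0 kcal/mol for the barrier in electronic energy above the reactant at its lowest located minimum at ωB97M-V/def2-TZVP//B3LYP-D3(BJ)/def2-SVP in the gas phase came out 2.2 kcal/mol too low.

What happens to that number in other kinds of energy? Zero-point energy is the vibrational energy that a molecule keeps even in its lowest vibrational state. With that term included, the climb stands at a barrier of 32.1 kcal/mol in electronic energy with zero-point energy above the reactant at its lowest located minimum at ωB97M-V/def2-TZVP//B3LYP-D3(BJ)/def2-SVP in the gas phase. Enthalpy brings a barrier of 31.9 kcal/mol in enthalpy above the reactant at its lowest located minimum at ωB97M-V/def2-TZVP//B3LYP-D3(BJ)/def2-SVP in the gas phase. Free energy comes next, with a barrier of 33.8 kcal/mol in free energy (harmonic, 1 atm) above the reactant at its lowest located minimum at ωB97M-V/def2-TZVP//B3LYP-D3(BJ)/def2-SVP in the gas phase. The low modes get their own treatment in a barrier of 33.0 kcal/mol in free energy (low modes after Grimme, 1 atm) above the reactant at its lowest located minimum at ωB97M-V/def2-TZVP//B3LYP-D3(BJ)/def2-SVP in the gas phase. The standard state comes last, with a barrier of 33.8 kcal/mol in free energy (harmonic, 1 M) above the reactant at its lowest located minimum at ωB97M-V/def2-TZVP//B3LYP-D3(BJ)/def2-SVP in the gas phase and a barrier of 33.0 kcal/mol in free energy (low modes after Grimme, 1 M) above the reactant at its lowest located minimum at ωB97M-V/def2-TZVP//B3LYP-D3(BJ)/def2-SVP in the gas phase.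

From where is the climb counted? The minimum at the reactant end of the path is a starting point of its own, and from there the calculation has a barrier of 34.2 kcal/mol in electronic energy above the minimum at the reactant end of the path at ωB97M-V/def2-TZVP//B3LYP-D3(BJ)/def2-SVP in the gas phase.

Where does the step lead? The path shows a reaction energy that comes to -11.4 kcal/mol in electronic energy between the minima at the two ends of the path at ωB97M-V/def2-TZVP//B3LYP-D3(BJ)/def2-SVP in the gas phase. Another count gives a reaction energy that comes to -7.8 kcal/mol in electronic energy between the minima at the two ends of the path at B3LYP-D3(BJ)/def2-SVP in the gas phase. A third count gives a reaction energy that comes to -12.8 kcal/mol in electronic energy between the reactant and the product, each at its lowest located minimum at ωB97M-V/def2-TZVP//B3LYP-D3(BJ)/def2-SVP in the gas phase. The blind forecast of -13.0 kcal/mol for the reaction energy in electronic energy between the reactant and the product, each at its lowest located minimum at ωB97M-V/def2-TZVP//B3LYP-D3(BJ)/def2-SVP in the gas phase came out 0.2 kcal/mol too low, which counts as a hit.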